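`C/[N:2]=[CH:9]/[CH:7]=[C:4](/C(F)F)[O:3][SiH:5](C)C`

As drawn, the silicon atom Si5 carries one hydrogen and two methyl groups, the nitrogen N2 carries a methyl group, and C4, the carbon next to O3, carries a difluoromethyl group. The reaction is `C/[N:2]=[CH:9]/[CH:7]=[C:4](/C(F)F)[O:3][SiH:5](C)C>>C[N:2](/[CH:9]=[CH:7]\[C:4](C(F)F)=[O:3])[SiH:5](C)C`. The step drawn here, read from left to right, is a 1,5-shift of a silyl group from oxygen to nitrogen. The reactant, `C/[N:2]=[CH:9]/[CH:7]=[C:4](\[O:3][SiH:5](C)C)C(F)F`, is a silyl enol ether and an imine in one open chain: O3 is bonded to Si5 and to C4, C4 is double-bonded to C7, C7 is singly bonded to C9, and C9 is double-bonded to N2. C7 and C9 each bear one hydrogen. The product, `C[N:2](/[CH:9]=[CH:7]\[C:4](=[O:3])C(F)F)[SiH:5](C)C`, is an open-chain enamine and ketone: N2 is bonded to its methyl group, to C9 and to Si5, and O3 is a terminal carbonyl oxygen on C4. The new bond on the product side is N2-Si5, and the bond that is gone is O3-Si5. C4-O3 rises to a double bond, and C9-C7 rises to a double bond. N2-C9 drops to a single bond, and C7-C4 drops to a single bond. Electronic energies in the gas phase are used throughout; both levels are run on one set of geometries, from B3LYP-D3(BJ)/def2-SVP; by reaction energy is meant the difference between the reactant and the product, each at its lowest located minimum. This step's reaction energy is -0.3 kcal/mol at B3LYP-D3(BJ)/def2-SVP and 1.0 kcal/mol at B3LYP-D3(BJ)/def2-TZVP; that is a shift of +1.3 kcal/mol; so the reaction energy changes sign with the level. Within the class, over 38 counted steps, the shift has its median at +1.5 kcal/mol; +1.1 kcal/mol to +2.2 kcal/mol holds eight of ten; this step, one of those counted, lies inside that span. As to a further step of the class, add 1.5 kcal/mol to its reaction energy at B3LYP-D3(BJ)/def2-SVP to estimate the one at B3LYP-D3(BJ)/def2-TZVP, with a margin of 0.7 kcal/mol, that span's farthest reach from its median; what the margin covers is the shift's spread among the counted steps, not the error of either level. For this step the rule yields -0.3 kcal/mol plus 1.5 kcal/mol, that is 1.2 kcal/mol; at B3LYP-D3(BJ)/def2-TZVP the calculation gives 1.0 kcal/mol; the difference, 0.2 kcal/mol, is inside the margin; without the median shift the two values lie 1.3 kcal/mol apart.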